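Which bonds have to be made and which have to be broken in `COc1ccc(/[CH:9]=[N+:6](/C)[O-:5])cc1.FC(F)(F)[C:8]#[CH:7]>>COc1ccc([C@H:9]2[N:6](C)[O:5][C:8](C(F)(F)F)=[CH:7]2)cc1`? The step drawn here, read from left to right, is a 1,3-dipolar cycloaddition of a nitrone to an alkyne. Two bonds form, C9-C7 and O5-C8, and no bond breaks outright. C9-N6 drops to a single bond, and C7-C8 drops to a double bond.

What do you find at these atoms? Start with the nitrone `COc1ccc(/[CH:9]=[N+:6](/C)[O-:5])cc1`. C9 carries one hydrogen and a benzene ring, and that ring has a methoxy group para to C9. C9 is double-bonded to N6. N6 bears a methyl group and O5, with a formal plus charge on N6 and a formal minus charge on O5.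

And the other molecule? The alkyne `[CH:7]#[C:8]C(F)(F)F` has three carbons in a row. C7 is the terminal carbon and bears one hydrogen. C8 is joined to C7 by the triple bond and bears the trifluoromethyl group.

Which end meets which? Look at the labels: C9 of the nitrone joins C7, the carbon with the hydrogen, and O5 joins C8, the carbon with the trifluoromethyl group.

What is new in the product `COc1ccc([C@@H:9]2[CH:7]=[C:8](C(F)(F)F)[O:5][N:6]2C)cc1`? You now have a five-membered ring with no formal charges. C9 is a ring carbon with four single bonds, drawn with a defined configuration, and it still bears its hydrogen and the methoxy-substituted benzene ring. C7 still bears its hydrogen, and C8 now holds O5 beside its trifluoromethyl group.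

Counted from the separated molecules: electronic energies, gas phase, geometries from B3LYP-D3(BJ)/def2-SVP throughout. From M06-2X/def2-TZVP to ωB97M-V/def2-TZVP this step's barrier goes from 12.3 kcal/mol to 10.7 kcal/mol: by -1.6 kcal/mol. The 194 steps of its class computed alike show -1.2 kcal/mol in the median for that change, eight of ten between -1.9 kcal/mol and -0.8 kcal/mol: this step lies inside that span. For a next step of this class computed alike: add the class's median to the barrier at M06-2X/def2-TZVP and allow for 0.7 kcal/mol: so near the sum came to the barrier at ωB97M-V/def2-TZVP in eight of ten or more of these steps. On this step itself 12.3 kcal/mol with the median added gives 11.1 kcal/mol, 0.4 kcal/mol from the 10.7 kcal/mol at ωB97M-V/def2-TZVP: within that allowance.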